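Which bonds have to be made and broken, and between which named atoms, in `C[C:9](C)=[CH:10]C1OCCO1.C[C:2](=[O:6])[O:5][OH:1]>>C[C:9]1(C)[C@@H:10](C2OCCO2)[O:1]1.C[C:2]([OH:6])=[O:5]`?

As drawn, from left to right, this step is an epoxidation of an alkene by a peracid (the Prilezhaev reaction).

C9-O1 and C10-O1 are new on the product side, and H1-O6 is a new bond as well. O1-O5 and O1-H1 are gone. C9-C10 drops to a single bond, O5-C2 rises to a double bond, and C2-O6 drops to a single bond.

What are the two molecules on the left? In the alkene, the double bond joins C9 and C10. C9 carries two methyl groups, and C10 carries one hydrogen and a carbon of a ring. That ring has five members, two of them oxygen atoms, and the carbon bonded to the alkene stands between those two oxygens. The peracid is peracetic acid: C2 carries a methyl group, a double bond to O6 and a single bond to O5, and the chain runs on from O5 to O1 and from O1 to H1.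

What are the two molecules on the right? O1 passes from O5 to the alkene carbons and bridges C9 and C10 in an epoxide. The epoxide is a three-membered ring. C10 is drawn with one defined configuration. H1 passes from O1 to O6, which gives acetic acid, with O5 as its carbonyl oxygen and O6 as its hydroxyl oxygen.

Electronic energies in the gas phase are used throughout; a reaction energy is the difference between the separate, relaxed molecules of the two sides; the geometries come from B3LYP-D3(BJ)/def2-SVP and stay the same at both levels. At B3LYP-D3(BJ)/def2-SVP this step's reaction energy is -52.4 kcal/mol; at ωB97M-V/def2-TZVP it is -53.2 kcal/mol; the shift is -0.8 kcal/mol. For this class (503 counted steps), the median shift is -2.0 kcal/mol and eight of ten fall between -2.8 kcal/mol and -1.4 kcal/mol; among those counted, this step lies over that span. As to a further step of the class, the estimate of the reaction energy at ωB97M-V/def2-TZVP is the value at B3LYP-D3(BJ)/def2-SVP less 2.0 kcal/mol, usually to within 0.8 kcal/mol, that span's farthest reach from its median; what the margin covers is the shift's spread among the counted steps, not the error of either level. This step by the rule: -52.4 kcal/mol less 2.0 kcal/mol comes to -54.4 kcal/mol, against -53.2 kcal/mol at ωB97M-V/def2-TZVP, a gap of 1.2 kcal/mol, outside the margin.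

How often such an estimate holds was counted on some computed cases of the class; for further cases it may hold less often.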